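Bonds to make and break, for `[CH3:8][OH:7].COC(=O)c1ccc(/[CH:5]=[N:9]/C)cc1>>[CH2:8]=[O:7].COC(=O)c1ccc([CH2:5][NH:9]C)cc1`: H8-C5 and H7-N9 form, H8-C8 and O7-H7 break. As drawn, from left to right, this step is an uncatalysed transfer of two hydrogens from an alcohol to an imine.

Two bonds form and two break, and all four are bonds to hydrogen. The alcohol is methanol, `[CH3:8][OH:7]`. C8 carries three hydrogens, one of them H8, plus O7; O7 carries H7 and nothing else. So the two hydrogens in play sit on neighbouring atoms, one on carbon and one on oxygen.

The imine is `COC(=O)c1ccc(/[CH:5]=[N:9]/C)cc1`, with its double bond between C5 and N9. C5 carries one hydrogen and the benzene ring. N9 carries a methyl group and has no hydrogen in the drawn imine. As drawn, that methyl group and the ring stand on opposite sides of the double bond. Opposite C5 on the ring stands a methyl ester group, and ring and ester are drawn the same on both sides of the arrow.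

Note the pairing: H8, a carbon-bound hydrogen of the alcohol, has C5 as its new partner, and H7, the hydroxyl hydrogen, has N9. The heavy atoms of the two molecules stay apart as drawn: C8 and O7 gain no bond to C5 or N9. Two further bonds change order: C8-O7 rises to a double bond, and C5-N9 drops to a single bond.

The products are formaldehyde, `[CH2:8]=[O:7]`, and the secondary amine `COC(=O)c1ccc([CH2:5][NH:9]C)cc1`. The amine has a methylene carbon at C5, bearing H8, and a nitrogen at N9 that bears H7, its methyl group and C5.

B3LYP-D3(BJ)/def2-SVP, gas phase, for energies, geometries and harmonic frequencies alike; in this class two molecules meet at the saddle point, and both barriers count from the separated molecules. Added here is the change in zero-point energy, the energy that a molecule's vibrations keep even at absolute zero. The barrier goes from 21.1 kcal/mol in electronic energy to 19.7 kcal/mol with zero-point energy: by -1.4 kcal/mol. 76 reactions counted for the class: a median correction of -1.3 kcal/mol, four in five between -2.0 kcal/mol and -0.7 kcal/mol. For a further reaction of the class: its electronic barrier less 1.3 kcal/mol, margin 0.7 kcal/mol: enough in at least four of five counted reactions. What the median correction gives here, 19.8 kcal/mol, misses the computed 19.7 kcal/mol by 0.1 kcal/mol: inside the margin. B3LYP-D3(BJ)/def2-SVP puts this step's electronic barrier too low: on the same geometries ωB97M-V/def2-TZVP gives 31.3 kcal/mol.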